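`C1COC([C:8]#[N+:6][S-:7])O1.C/[N:4]=[CH:2]/CC(F)(F)F`

Two bonds have to be made on this board, C8-C2 and S7-N4, and the drawing has none that breaks: `C1COC([C:8]#[N+:6][S-:7])O1.C/[N:4]=[CH:2]/CC(F)(F)F>>C[N:4]1[S:7][N:6]=[C:8](C2OCCO2)[C@H:2]1CC(F)(F)F`. Let us read the two partners slowly. In the nitrile sulfide `[S-:7][N+:6]#[C:8]C1OCCO1`, C8 is triple-bonded to N6 and N6 is bonded to S7, with the formal positive charge on N6 and the formal negative charge on S7. C8 also carries a ring carbon that stands between two oxygens. In the imine `C/[N:4]=[CH:2]/CC(F)(F)F`, C2 is double-bonded to N4; N4 carries a methyl group, and C2 carries a hydrogen and a methylene group bearing the trifluoromethyl group.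

So C8 and S7 are the two ends of a three-atom chain, and C2 and N4 are the two ends of a double bond. Each end has a partner to bond to. On the right of the arrow, C8-N6 is drawn as a double bond, and C2-N4 drops to a single bond. N4 is now bonded to S7, and C2 to C8.

The new ring in the product has five members, and the ring with the two oxygens stays as it was drawn.

The step drawn here, read from left to right, is a 1,3-dipolar cycloaddition of a nitrile sulfide to an imine. This way round is one of two ways in which these two partners could add; calculation alone does not settle which way such partners take in an experiment.

Before we walk along the path, we fix our terms. For everything that follows, the level is B3LYP-D3(BJ)/def2-SVP in the gas phase, the energies are given in electronic energy and a barrier is counted from the complex of the two partners, unless something else is named. Also, by bond order is meant the Wiberg bond order in the IAO basis.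

We mark two pairs of atoms on the board, C8 with C2 and S7 with N4, and we read their distances as we go: 25% into the stretch of the path in which the bonds change, the electronic energy at B3LYP-D3(BJ)/def2-SVP in the gas phase stands at 12.6 kcal/mol above the complex of the two partners; C8-C2 is 2.33 Å long (bond order 0.15), S7-N4 is 2.73 Å long (0.13).

Where does the transition state lie? The transition state lies at 42% of the stretch of the path in which the bonds change.

How high is that saddle point? The calculation gives a 15.1 kcal/mol barrier at B3LYP-D3(BJ)/def2-SVP in the gas phase, in electronic energy, above the complex of the two partners. Right beside it stands an 18.8 kcal/mol barrier at ωB97M-V/def2-TZVP//B3LYP-D3(BJ)/def2-SVP in the gas phase, in electronic energy, above the complex of the two partners.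

How far have C8-C2 and S7-N4 come at the saddle point, taken as a pair? The two forming bonds have made 34% of their change in bond order at the transition state, on average: by that measure (under 40% early, over 60% late) it is early; where it lies on the way, in per cent of the stretch, is another measure. The path has a single stage.

We turn again to the same two pairs of atoms, C8 with C2 and S7 with N4, on the far side of the saddle point: 75% into the stretch of the path in which the bonds change, the electronic energy at B3LYP-D3(BJ)/def2-SVP in the gas phase stands at 0.8 kcal/mol below the complex of the two partners; C8-C2 is 1.64 Å long (bond order 0.87), S7-N4 is 2.29 Å long (0.71).

The path goes on beyond the point at 75% of that stretch: the energy there is still 24.8 kcal/mol above the minimum at the product end of the path. The whole step comes with a reaction energy of -25.6 kcal/mol at B3LYP-D3(BJ)/def2-SVP in the gas phase, in electronic energy, between the minima at the two ends of the path. On the same geometries the more reliable ωB97M-V/def2-TZVP gives this step a reaction energy of -35.9 kcal/mol.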